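`O=C1CC[N+:7](=[CH2:4])[N-:9]1.Fc1ccc([C:3]#[CH:2])cc1>>O=C1CC[N:7]2[CH2:4][C:3](c3ccc(F)cc3)=[CH:2][N:9]12`

`O=C1CC[N+:7](=[CH2:4])[N-:9]1.C[Si](C)(C)[C:3]#[CH:2]>>C[Si](C)(C)[C:3]1=[CH:2][N:9]2C(=O)CC[N:7]2[CH2:4]1`

The two reactions drawn here belong to one class: read from left to right, each is a 1,3-dipolar cycloaddition of an azomethine imine to an alkyne.

The azomethine imine is the same molecule in both reactions: a five-membered ring built from two neighbouring nitrogens, a carbonyl carbon and two methylene groups. N9 carries the negative formal charge and is bonded to the carbonyl carbon. N7 carries the positive formal charge and has a double bond out of the ring to the methylene carbon C4. The other partner is a terminal alkyne in both cases, with a hydrogen on C2 and the varied group on C3.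

Two bonds form in both reactions, C4-C3 and N9-C2, and no bond breaks outright. C4-N7 drops to a single bond. C3-C2 is drawn triple on the left and double on the right.

The one change is the group on C3, an atom that gains a bond. In the 4-fluorophenyl member it is a benzene ring with fluorine opposite the alkyne, and in the trimethylsilyl member it is a silicon atom carrying three methyl groups.

Each product has two fused five-membered rings that share a nitrogen-nitrogen bond, and neither nitrogen has a formal charge any more. The new ring holds both nitrogens, the old methylene carbon and the two old alkyne carbons. The varied group stays on C3, now one end of a ring double bond.

A gap is called only where it is larger than 1.0 kcal/mol; both members' barriers are counted from the separated molecules; no structure is optimised anew for the other kind of energy: geometries and harmonic frequencies are those of B3LYP-D3(BJ)/def2-SVP; all barriers here come from one level, B3LYP-D3(BJ)/def2-SVP, in the gas phase; a free energy here means 298.15 K and an ideal gas at 1 atm for every molecule; two freely moving molecules have become one body at the saddle point, which trades translation and rotation for vibration, and the free energy counts this trade where the electronic energy does not.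

The 4-fluorophenyl member comes to a barrier of 7.2 kcal/mol in electronic energy, the trimethylsilyl member to one of 3.6 kcal/mol; the gap is 3.6 kcal/mol, and the lower barrier is the trimethylsilyl member's.

The barriers in free energy are 19.5 kcal/mol for the 4-fluorophenyl member and 17.7 kcal/mol for the trimethylsilyl member; between the two lies a gap of 1.8 kcal/mol, the trimethylsilyl member being the lower.

Going from electronic energy to free energy, the barrier of the 4-fluorophenyl member moves by +12.3 kcal/mol, that of the trimethylsilyl member by +14.1 kcal/mol; with its sign, as the trimethylsilyl member's barrier less the 4-fluorophenyl member's, the gap reads -3.6 kcal/mol and then -1.8 kcal/mol: a move of 1.8 kcal/mol.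

With 99 pairs of 121 reactions of this class counted, the sizes of the moves have these medians: 13.4 kcal/mol for a barrier, 0.6 kcal/mol for a gap; for eight of ten gaps the move is 1.1 kcal/mol or less; the order that is called in electronic energy, in 71 pairs, stands in free energy in 62, is turned round in none and is too close to call in 9; this pair is one of those counted.

Should a further pair of this class come up, the gap in free energy is estimated as the gap in electronic energy, plus or minus 1.1 kcal/mol in eight cases of ten; against a gap's 0.6 kcal/mol, a barrier's own median move is 13.4 kcal/mol: twice as much or more; what is counted is what the change of the kind of energy does to a pair's gap, not the error of the harmonic treatment.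

For this pair the gap's move is 1.8 kcal/mol: beyond the 1.1 kcal/mol that covers eight cases of ten; the trimethylsilyl member has the lower barrier in electronic energy and in free energy alike: the order holds.

How often such an estimate holds was counted on some computed cases of the class; for further cases it may hold less often.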